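`[CH2:5]=[N+:2]=[N-:3].FC(F)(F)[C:8]#[N:7]`

Five atoms make up the ring in which the bonds change: C5, N2 and N3 of `C=[N+]=[N-]`, and C8 and N7 of `N#CC(F)(F)F`. The reaction as drawn is `[CH2:5]=[N+:2]=[N-:3].FC(F)(F)[C:8]#[N:7]>>FC(F)(F)[C:8]1=[N:7][N:3]=[N:2][CH2:5]1`. Two bonds form, C5-C8 and N3-N7. C5-N2 drops to a single bond, and the triple bond C8-N7 stands as a double bond in the product.

A second reaction keeps `[CH2:5]=[N+:2]=[N-:3]` and replaces the nitrile partner with `[N:7]#[C:8]c1cc(F)cc(F)c1`. The one thing altered is the group on C8: trifluoromethyl in one member, 3,5-difluorophenyl in the other. That group sits directly on a ring atom, on the carbon that takes up the new bond C5-C8. N7, which takes up the new bond N3-N7, stands next to that carbon, and N2 and N3 lie across the ring from the group.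

A careful reader wants three things established before believing any account of this change. How high is the barrier in each member? What is different at the two saddle points? Where does each step end?

Energies have no meaning until their terms are fixed: the level is ωB97M-V/def2-TZVP//B3LYP-D3(BJ)/def2-SVP in the gas phase and the energies are given in electronic energy, unless something else is named; a barrier is counted from the separated molecules. For the barrier itself, the calculation finds that going from the trifluoromethyl member to the 3,5-difluorophenyl member raises the barrier in electronic energy above the separated molecules at ωB97M-V/def2-TZVP//B3LYP-D3(BJ)/def2-SVP in the gas phase by 9.9 kcal/mol, from 10.4 kcal/mol to 20.3 kcal/mol.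

What has to be known next concerns the atom that carries the group, and here the terms need fixing again: the charges are IAO charges and the bond orders are of Wiberg's kind, in the IAO basis, at B3LYP-D3(BJ)/def2-SVP. What charge does C8 hold at each saddle point? In the computed structures, the charge on C8 at the transition state of the trifluoromethyl member, 0.02 e, is more negative than that at the transition state of the 3,5-difluorophenyl member, 0.08 e. And its neighbour in the triple bond? At N7, the charge on N7 at the transition state of the 3,5-difluorophenyl member, -0.31 e, is more negative than that at the transition state of the trifluoromethyl member, -0.28 e.

That leaves the atoms at the other ends of the new bonds. What charges do C5 and N3 hold, how far have C5-C8 and N3-N7 come, and how evenly? On these counts, the two members are about the same in the mean share of their change in bond order that the two forming bonds have made, the charge on C5, the charge on N3 and the synchronicity, all at the transition state.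

Where on the path between the two sides does each saddle point stand? By the computed bond changes, the transition state is early in both members.

Then the end of the step, the ring itself. As computed, the reaction energy in electronic energy between the separate, relaxed molecules of the two sides at ωB97M-V/def2-TZVP//B3LYP-D3(BJ)/def2-SVP in the gas phase for the trifluoromethyl member, -22.9 kcal/mol, is lower than that for the 3,5-difluorophenyl member, -17.6 kcal/mol.

One check remains, on the method that produced the geometries. Taken at that method alone, the barrier in electronic energy above the separated molecules at B3LYP-D3(BJ)/def2-SVP in the gas phase for the 3,5-difluorophenyl member, 16.9 kcal/mol, is higher than that for the trifluoromethyl member, 7.3 kcal/mol.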